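`C[C@H:5]1[O:7]C[C@H:3]1O`

The bonds to make and break run between the named atoms C3, C5 and H5 of `C[C@H:5]1[O:7]C[C@H:3]1O>>C[C-:5]=[O+:7]C[CH2:3]O`. Its class: steps of two public data sets, computed anew, in which bonds between the same elements form, break and change their order in the same pattern. One molecule goes in and one isomer of it comes out. The reactant is an oxetane: a four-membered ring made of C5, O7, a methylene carbon and C3. O7 is the ring oxygen, bonded to C5 and to the methylene carbon. C5 carries a methyl group and the hydrogen H5, and its fourth bond goes to C3. C3 carries a hydroxyl group and one hydrogen of its own, and it is bonded to the methylene carbon as well as to C5. Both C3 and C5 are drawn as stereocentres. The hydroxyl group stays on C3, and the methyl group stays on C5. One bond forms, C3-H5. Two bonds break, C5-H5 and C5-C3. The hydrogen H5 passes from C5 to C3, the very two carbons whose bond is lost. C5-O7 rises to a double bond. With C5-C3 broken the ring is open, and the product is an open chain: methyl group, C5, O7, methylene carbon, C3. C5 now bears a formal negative charge and O7 a formal positive charge, so the chain stays neutral overall. C3 now bears two hydrogens, the former H5 among them, beside its hydroxyl group, and it ends the chain. The drawn product has no stereocentre. The geometries come from B3LYP-D3(BJ)/def2-SVP; the barriers, electronic energies in the gas phase, count from the minimum at the reactant end of the path. This step's barrier is 98.6 kcal/mol at M06-2X/def2-TZVP and 97.9 kcal/mol at ωB97M-V/def2-TZVP: it moves by -0.7 kcal/mol. Among the 223 steps of its class computed alike the median move is -0.8 kcal/mol; between -2.2 kcal/mol and -0.2 kcal/mol lie eight of ten: this step lies inside that span. For a next step of this class computed alike: add the class's median to the barrier at M06-2X/def2-TZVP and allow for 1.4 kcal/mol: in eight of ten or more of these steps the sum lay that near the barrier at ωB97M-V/def2-TZVP. On this step itself 98.6 kcal/mol with the median added gives 97.8 kcal/mol, 0.1 kcal/mol from the 97.9 kcal/mol at ωB97M-V/def2-TZVP: within that allowance; with nothing added the two barriers lie 0.7 kcal/mol apart; this step is itself among the 223 steps counted.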